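Start with me at the reactant end of the path, with every bond of the bicycle still in place, and keep the labelled reaction in front of you: `CCOC(=O)[C:5]1=[C:9](C#N)[C@@H:7]2O[C@H:8]1[CH:3]=[CH:1]2>>CCOC(=O)[c:5]1[c:9](C#N)[cH:7]o[cH:8]1.[CH:1]#[CH:3]`. As drawn, from left to right, this step is a retro-Diels-Alder loss of an alkyne from a 7-oxanorbornadiene to a furan.

Read the left side atom by atom, as you would on the board. C7 and C8 are the two bridgeheads. Three bridges join them: an oxygen atom, the pair C9 and C5, and the pair C1 and C3. C5 carries the ester group, C9 carries the cyano group, and a double bond joins these two carbons. C1 and C3 carry one hydrogen each, and a double bond joins them as well. The all-carbon ring has six atoms, and each ring through the oxygen has five.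

Now the right side. The oxygen stays with C5, C9, C7 and C8 in the furan `CCOC(=O)[c:5]1[cH:8]o[cH:7][c:9]1C#N`, and C1 and C3 leave as `[CH:1]#[CH:3]`. Which bonds have to go for that to happen? Compare the two sides and you will see it: C7-C1 breaks, and C8-C3 breaks.

Two notes on the numbers, then we walk the path. Take this as the convention: the level is B3LYP-D3(BJ)/def2-SVP in the gas phase and the energies are given in electronic energy, unless something else is named; a barrier is counted from the minimum at the reactant end of the path. Likewise, bond orders are Wiberg bond orders in the IAO basis and charges are IAO charges. Along the path the bonds change in one stage.

How long are C7-C1 and C8-C3 at the midpoint of the changing stretch? The point at 50% of the stretch of the path in which the bonds change has an electronic energy at B3LYP-D3(BJ)/def2-SVP in the gas phase of 37.2 kcal/mol above the minimum at the reactant end of the path, with 2.16 Å for C7-C1 (bond order 0.40), 2.11 Å for C8-C3 (0.42).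

Where, then, does the transition state lie? The transition state lies at 52% of the stretch of the path in which the bonds change.

What kind of transition state is this? Judged by how far the bond changes have come at the transition state, 60% on average (under 40% early, over 60% late), the transition state is central; the per cent of the stretch says where it lies on the way, which is another measure.

And how high is the barrier for this step? The calculation gives a barrier of 37.2 kcal/mol at B3LYP-D3(BJ)/def2-SVP in the gas phase, in electronic energy, above the minimum at the reactant end of the path. Beside it stands a barrier of 41.3 kcal/mol at ωB97M-V/def2-TZVP//B3LYP-D3(BJ)/def2-SVP in the gas phase, in electronic energy, above the minimum at the reactant end of the path.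

Keep your eye on C1 and C3 now. What remains of their links to C7 and C8 towards the close of the stretch? The point at 95% of the stretch of the path in which the bonds change has an electronic energy at B3LYP-D3(BJ)/def2-SVP in the gas phase of 22.4 kcal/mol above the minimum at the reactant end of the path, with 2.60 Å for C7-C1 (bond order 0.06), 2.56 Å for C8-C3 (0.06).

Mind that the point at 95% of that stretch is not the path's end: its energy stands 12.2 kcal/mol above the minimum at the product end of the path. The step as drawn carries a reaction energy of 10.2 kcal/mol at B3LYP-D3(BJ)/def2-SVP in the gas phase, in electronic energy, between the minima at the two ends of the path.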